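A: Here are an iron complex and a chlorinated chromanone with a furan ring: `Clc1ccc2c(c1)[C:8](=[O:4])C[C@H](c1ccco1)O2.[FeH2:1]<-1<-2(<-[P:5](C(C)C)(C(C)C)CC[NH:9]1CC[P:7]2(C(C)C)C(C)C)<-[C-]#[O+]>>[FeH+:1]<-1<-2(<-[P:7](C(C)C)(CC[NH:9]2CC[P:5]1(C(C)C)C(C)C)C(C)C)<-[C-]#[O+].Clc1ccc2c(c1)[C@@H:8]([O-:4])C[C@H](c1ccco1)O2`. In the drawing C8-H1a forms, and Fe1-H1a breaks.

B: What sits on the iron?

A: The ligands of Fe1 at the start include carbon monoxide and an amine pincer with two diisopropylphosphino arms, and H1a and H1b sit on Fe1 as hydrides. Ethylene chains tie N9 to P5 and P7, and H9 sits on N9.

B: On the ketone, C8 carries O4 and belongs to a six-membered ring fused to a benzene ring. That benzene ring carries the chlorine, and the furan ring hangs on the carbon beside the ring oxygen. What is the event?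

A: The change drawn is a hydride transfer from iron to a carbonyl carbon, which gives an ion pair.

B: The two drawn molecules make up one complex at the start, and the complex was taken as a singlet throughout.

A: The source of both energies and geometries is a neural network potential named OrbMol v2.

B: Let us hear the forecast first.

A: The forecaster had the structures, the type of step, the method and a remark on the start, but no number. The forecaster took the iron for electron-rich, with two hydrides, two phosphine arms and a neutral amine against one carbon monoxide, and it judged H1a strongly hydridic and weakly held opposite H1b, which argued for a low barrier. It expected H9 on N9 to hold O4 by a hydrogen bond, at the outset and increasingly towards the top, as the main support for the separating charges. It then weighed the aryl ketone: conjugation was lost on reduction, donation from the ring oxygen made C8 slightly less electrophilic, the chlorine pulled a little the other way, and the isopropyl groups added some crowding around a fairly accessible carbon. It counted the barrier from the hydrogen-bonded complex. For the finish it pictured an unsaturated iron cation beside a bare alkoxide, where costly charge separation was largely repaid by close contact, the strong hydrogen bond from H9 and the new carbon-hydrogen bond, leaving the step mildly uphill. It placed the saddle point slightly late, with Fe1-H1a stretched a little and C8-H1a still long.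

B: Now the calculation.

A: OrbMol v2 approximates ωB97M-V/def2-TZVPD, and a small network taught at this level on like steps corrected its electronic energies.

B: Electronic energies include no zero-point energy, and a hydrogen moves in this step.

A: The measure is gas-phase electronic energy, from the first minimum.

B: The hydride crosses a 9.6 kcal/mol barrier.

A: The barrier starts from one conformer and arrangement of the partners, and a lower one may exist.

B: On the barrier the forecaster said 10.0 kcal/mol, which is 0.4 kcal/mol too high.

A: Counted from the start, the final form is 3.4 kcal/mol higher, and the guess of 5.0 kcal/mol for end minus start was 1.6 kcal/mol too high. The ion pair faces an activation barrier of 6.2 kcal/mol for the way back.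

B: Now the geometry.

A: At the top C8-H1a measures 1.66 Å, and the guess for C8-H1a in the transition state, 1.60 Å, ended up 0.06 Å too short. Fe1-H1a is 1.71 Å at the top, and the guess for Fe1-H1a at the transition state, 1.70 Å, was 0.01 Å too short.

B: At the top O4···H9 stands at 1.94 Å, and N9-H9 is 1.03 Å at the top. O4-C8 is 1.25 Å at the top, and at the top Fe1-H1b stands at 1.53 Å.

A: Fe1-N9 comes to 2.07 Å at the top. At the top Fe1-P5 is 2.21 Å, and at the top Fe1-P7 stands at 2.20 Å.

B: What holds the partners together at the finish?

A: At the end H9 is still on N9 and holds O4, and the two ions lie together as a pair. The drawing omits it, but at the end H1a is still held by Fe1 as well. In the drawing C8 carries the former H1a and O4, and Fe1 keeps H1b, P5, P7, N9 and carbon monoxide.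

B: No bond lengths are given for the start and the end, as too few were checked.

A: The earlier and later steps of the cycle were not calculated.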